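The one substituent to look for in `COC/[C:1](=[CH:4]/[CH:9]=[CH2:5])[CH:2]=[CH2:6]>>COC[C:1]1=[CH:2][CH2:6][CH2:5][CH:9]=[CH:4]1` is a methoxymethyl group, and it sits on C1, an inner carbon of the reacting chain. As drawn, from left to right, this step is a 6 pi electrocyclic ring closure. Reading along the reactant, six carbons run in the sequence C6, C2, C1, C4, C9, C5, and they carry three double bonds: one between C6 and C2, one between C1 and C4, and one between C9 and C5. The outer two are vinyl groups, C2 and C6 hanging on C1, C9 and C5 hanging on C4. C5 and C6, the two ends of the chain, are methylene carbons with two hydrogens each. C2, C4 and C9 carry one hydrogen apiece. C1 carries none; its third neighbour is the methylene of the methoxymethyl group, which leads through oxygen to a methyl group. As drawn, the central double bond has C2 and C9 on the same side, with the methoxymethyl group on the side opposite C9. The oxygen and the methyl group stand outside the chain, and none of their bonds changes. One new bond appears: C5-C6 forms between the two methylene ends. C2-C6 drops to a single bond. C4-C1 drops to a single bond. C5-C9 drops to a single bond. C1-C2 rises to a double bond. C9-C4 rises to a double bond. The product, `COC[C:1]1=[CH:2][CH2:6][CH2:5][CH:9]=[CH:4]1`, is a cyclohexadiene with a new six-membered carbon ring, in which C5 and C6 are ring methylene carbons joined to each other and C1, now a ring carbon, bears the methoxymethyl group. Barriers from the reactant at its lowest located minimum, in electronic energy, in the gas phase, on geometries optimised at B3LYP-D3(BJ)/def2-SVP. +2.1 kcal/mol: by so much this step's barrier moves from B3LYP-D3(BJ)/def2-SVP, 27.6 kcal/mol, to ωB97M-V/def2-TZVP, 29.7 kcal/mol. Eight of ten of the 171 steps of its class computed alike show a move between +1.0 kcal/mol and +3.1 kcal/mol, with a median of +1.8 kcal/mol: this step lies inside that span. What to allow for on a next step of this class computed alike: 1.3 kcal/mol around the barrier at B3LYP-D3(BJ)/def2-SVP with the class's median added, as in eight of ten or more of these steps. Held against this step: the sum, 29.4 kcal/mol, lies 0.3 kcal/mol from the barrier at ωB97M-V/def2-TZVP, 29.7 kcal/mol: inside the allowance.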